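The bonds to be made in `CC(=O)[CH:1]=[N+:4]=[N-:5].FC(F)(F)[C:7]#[CH:6]>>CC(=O)[C@@H:1]1[N:4]=[N:5][C:7](C(F)(F)F)=[CH:6]1` are C1-C6 and N5-C7; none breaks, and C1-N4 drops to a single bond and C6-C7 drops to a double bond. The step drawn here, read from left to right, is a 1,3-dipolar cycloaddition of a diazo compound to an alkyne. The diazo compound holds its reacting atoms in an open chain of C1, N4 and N5. C1 bears one hydrogen and an acetyl group, attached through the carbonyl carbon, and a double bond joins it to N4. N4 stands in the middle of the chain, drawn with a formal positive charge and with double bonds to both neighbours. N5 stands at the end of the chain, bears no substituent and is drawn with a formal negative charge. The alkyne is a terminal one with two reacting atoms, C6 and C7, joined by a triple bond. C6 bears one hydrogen, and C7 bears the trifluoromethyl group, attached through its carbon. The new bonds pair the ends of the chain with the alkyne carbons as drawn: C1, the carbon with the acetyl group, is joined to C6, the carbon with the hydrogen, and N5 is joined to C7, the carbon with the trifluoromethyl group. N4-N5 is drawn as a double bond on both sides of the arrow. The product is a five-membered ring of C1, N4, N5, C7 and C6, drawn without formal charges. In it C1 is a stereocentre with four single bonds, to its hydrogen, the acetyl group, N4 and C6; C7 bears the trifluoromethyl group between its ring neighbours N5 and C6; C6 keeps its hydrogen. The geometries come from B3LYP-D3(BJ)/def2-SVP; the barriers, electronic energies in the gas phase, count from the separated molecules. Between B3LYP-D3(BJ)/def2-SVP and ωB97M-V/def2-TZVP this step's barrier moves by +3.0 kcal/mol: from 11.0 kcal/mol to 14.0 kcal/mol. That move has a median of +3.7 kcal/mol in its class (226 steps computed alike) and runs from +2.8 kcal/mol to +6.4 kcal/mol in eight of ten: this step lies inside that span. In eight of ten or more of these steps the class's median, added to the barrier at B3LYP-D3(BJ)/def2-SVP, gave the barrier at ωB97M-V/def2-TZVP to within 2.7 kcal/mol: on a next step of the class computed alike allow for that much. For this step too the sum came within the allowance: 14.7 kcal/mol, 0.7 kcal/mol from its barrier at ωB97M-V/def2-TZVP.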